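`COC(=O)c1ccc([C:1](/[CH:8]=[CH:9]\[CH:4]=[CH2:6])=[CH2:7])cc1`

Right, what is drawn here? C1 carries a benzene ring, and the ester group sits across that ring from C1. The ester group stands outside the chain. C1 has no hydrogen. C8, C9 and C4 each carry one hydrogen. C6 and C7 are the methylene ends, each with two hydrogens. I read the chain atom by atom: C7, C1, C8, C9, C4, C6. Three double bonds stand in it: C1-C7, C8-C9 and C4-C6. Two single bonds link them: C8-C1 and C4-C9. C8-C9 is drawn cis. So the two methylene ends sit at the two ends of one chain of six carbons.

Here is the reaction as drawn: `COC(=O)c1ccc([C:1](/[CH:8]=[CH:9]\[CH:4]=[CH2:6])=[CH2:7])cc1>>COC(=O)c1ccc([C:1]2=[CH:8][CH:9]=[CH:4][CH2:6][CH2:7]2)cc1`.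

As drawn, from left to right, this step is a 6 pi electrocyclic ring closure.

Now I count what the drawing demands. C6-C7 forms. C1-C7 drops to a single bond. C8-C9 drops to a single bond, and so does C4-C6. C8-C1 rises to a double bond. C4-C9 rises to a double bond. The product holds a six-membered ring. The benzene ring with its ester group stays on C1. I commit to this count. That settles the drawing. Now I need the path.

Two conventions come in here. Unless something else is named, an energy here is an electronic energy at B3LYP-D3(BJ)/def2-SVP in the gas phase and a barrier is counted from the minimum at the reactant end of the path. The bond orders are of Wiberg's kind, in the IAO basis.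

I look at C6-C7. Once 26% of the stretch of the path in which the bonds change lies behind, the electronic energy at B3LYP-D3(BJ)/def2-SVP in the gas phase has come to 13.2 kcal/mol above the minimum at the reactant end of the path; C6-C7 measures 2.56 Å (bond order 0.14).

Where does the transition state lie? 50% of the stretch of the path in which the bonds change lies before the transition state.

How far has C6-C7 come there? At the transition state the forming bond stands at 41% of its change in bond order; under 40% counts as early and over 60% as late, so it is central; the per cent of the stretch measures something else, the place on the way.

How high is the barrier? The calculation finds a barrier of 18.6 kcal/mol at B3LYP-D3(BJ)/def2-SVP in the gas phase, in electronic energy, above the minimum at the reactant end of the path. Beside it the calculation places a barrier of 23.3 kcal/mol at ωB97M-V/def2-TZVP//B3LYP-D3(BJ)/def2-SVP in the gas phase, in electronic energy, above the minimum at the reactant end of the path.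

Along the path the bonds change in one stage.

At what point of the stretch is C6-C7 half changed? C6-C7 is half changed at 55% of the stretch of the path in which the bonds change.

I return to C6-C7. Once 96% of the stretch of the path in which the bonds change lies behind, the electronic energy at B3LYP-D3(BJ)/def2-SVP in the gas phase has come to 7.4 kcal/mol below the minimum at the reactant end of the path; C6-C7 measures 1.70 Å (bond order 0.95).

At 96% of that stretch the path is not yet at its end: the energy there lies 19.8 kcal/mol above the minimum at the product end of the path. The step carries a reaction energy of -27.2 kcal/mol at B3LYP-D3(BJ)/def2-SVP in the gas phase, in electronic energy, between the minima at the two ends of the path.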